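`C=C/[CH:6]=[N+:7](/C)[CH2-:8].COC[C:5]#[CH:3]>>C=C[C@@H:6]1[N:7](C)[CH2:8][C:5](COC)=[CH:3]1`

`C=C/[CH:6]=[N+:7](/C)[CH2-:8].CC[C:5]#[CH:3]>>C=C[C@H:6]1[N:7](C)[CH2:8][C:5](CC)=[CH:3]1`

Taken from left to right as drawn, the one reaction is a 1,3-dipolar cycloaddition of an azomethine ylide to an alkyne and so is the other.

Both reactions have the same azomethine ylide on the left-hand side: C6 carries a vinyl group and a double bond to N7, N7 carries a methyl group and a formal positive charge, and C8 is a methylene end with a formal negative charge. Its partner in each case is a terminal alkyne, with a hydrogen on C3 and a substituent on C5. The right-hand side of each reaction is a single molecule without formal charges, a five-membered ring of N7, C8, C5, C3 and C6. Two bonds stand there that the left-hand side lacks: C6-C3 forms and C8-C5 forms. No bond is lost outright. The C6-N7 double bond drops to a single bond, and C3-C5, a triple bond on the left-hand side, is a double bond in the ring. The one changed group is the substituent on C5: a methoxymethyl group in the methoxymethyl member, an ethyl group in the ethyl member. On each side it sits on C5 itself, an atom whose bonds change, on the alkyne carbon at the left and on the ring carbon at the right.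

Both reaction energies are defined alike: the difference between the separate, relaxed molecules of the two sides, with the left-hand side subtracted; lower means more negative or less positive, and a lower member is named only where the two differ by more than 1.0 kcal/mol; only the level changes; the reaction energies stay electronic and in the gas phase; at neither level is a structure relaxed again: reactants and products stand as optimised at B3LYP-D3(BJ)/def2-SVP.

The methoxymethyl member has a reaction energy of -78.4 kcal/mol at B3LYP-D3(BJ)/def2-SVP, the ethyl member one of -76.8 kcal/mol; the methoxymethyl member's reaction energy is the lower of the two, by 1.6 kcal/mol.

At ωB97M-V/def2-TZVP the reaction energy of the methoxymethyl member is -83.3 kcal/mol and that of the ethyl member -81.7 kcal/mol; the methoxymethyl member's reaction energy is the lower of the two, by 1.6 kcal/mol.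

The difference, the ethyl member's reaction energy less the methoxymethyl member's, is itself a reaction energy: that of a formal exchange, the ethyl member's reaction run forwards and the methoxymethyl member's run backwards.

The methoxymethyl member's reaction energy shifts by -4.9 kcal/mol between B3LYP-D3(BJ)/def2-SVP and ωB97M-V/def2-TZVP; the ethyl member's shifts by -4.9 kcal/mol: the difference stays at +1.6 kcal/mol, the same to the tenth.

In this class, where 545 pairs of 374 reactions are counted, one reaction energy shifts by 3.6 kcal/mol and a pair's difference by 0.8 kcal/mol (median sizes); in eight pairs out of ten the difference changes by 1.9 kcal/mol at most; for the 468 pairs that can be ranked at B3LYP-D3(BJ)/def2-SVP, the ranking at ωB97M-V/def2-TZVP is the same in 447, reversed in none and too close to call in 21; this pair was itself counted.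

For one more pair from the class, no correction is applied: the difference at B3LYP-D3(BJ)/def2-SVP is taken over at ωB97M-V/def2-TZVP, and eight times out of ten that misses by 1.9 kcal/mol or less; of the 468 ranked pairs the ranking survives in 447; for a single reaction energy the median shift is 3.6 kcal/mol, two times the difference's 0.8 kcal/mol or more; the counts compare one setting with the other and give no verdict on either level.

The rule holds exactly here: the difference is the same to the tenth at both settings; and the methoxymethyl member keeps the lower reaction energy from B3LYP-D3(BJ)/def2-SVP to ωB97M-V/def2-TZVP.

How often such an estimate holds was counted on some computed cases of the class; for further cases it may hold less often.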